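The bonds to make: on the board stands `C[C:5]([CH:9]=[CH2:2])=[CH2:6].C[CH:4]=[S:7]>>C[C:5]1=[CH:9][CH2:2][S:7][C@H:4](C)[CH2:6]1`, and in it C6-C4 and C2-S7 form. No atoms part company in the drawing. C4-S7 drops to a single bond, C6-C5 drops to a single bond, C9-C2 drops to a single bond, and C5-C9 rises to a double bond. The product is a ring of six atoms that holds S7.

Now we make one change, the group on C4: methyl in `C[CH:4]=[S:7]`, phenyl in `[S:7]=[CH:4]c1ccccc1`. The diene `C=CC(=C)C` stays as it is. The group sits directly on an atom that gains a bond, and that atom is also joined to S7.

What does this swap do to the barrier? Does C6-C4 answer to it, or C2-S7, the new bond at the neighbouring S7? And where does each step end?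

We begin with the energies, and the level is ωB97M-V/def2-TZVP//B3LYP-D3(BJ)/def2-SVP in the gas phase, the energies are given in electronic energy and a barrier is counted from the separated molecules, unless something else is named. In the calculation, from the methyl member to the phenyl member the barrier in electronic energy above the separated molecules at ωB97M-V/def2-TZVP//B3LYP-D3(BJ)/def2-SVP in the gas phase goes down by 2.0 kcal/mol, from 10.8 kcal/mol to 8.8 kcal/mol.

Let us draw the two transition states. In each, the reacting atoms form a ring of six, and the shape is endo in both members. For what we read off them, the charges are IAO charges and the bond orders are of Wiberg's kind, in the IAO basis, at B3LYP-D3(BJ)/def2-SVP. As for their place on the path, the transition state is early in both members.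

We take C6-C4 to begin with, the new bond on the carbon that carries the group. Here the two members are about the same in the share of its change in bond order that C6-C4 has made, the charge on C6 and the charge on C2, all at the transition state.

Now the other new bond, C2-S7. In the calculation, the share of its change in bond order that C2-S7 has made at the transition state of the methyl member, 27%, is smaller than that at the transition state of the phenyl member, 35%. Looking at the two new bonds within one member, at the transition state of the phenyl member, C6-C4 and C2-S7 are about equally far along.

What about the atoms at the two ends of the old C4-S7 bond? The methyl member shows a charge of -0.19 e on C4 at the transition state of the methyl member and a charge of -0.11 e on S7. Beside it, the phenyl member shows a charge of -0.21 e on C4 at the transition state of the phenyl member and a charge of -0.09 e on S7.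

Where does each step end, once the ring is closed? For the two products, the reaction energy in electronic energy between the separate, relaxed molecules of the two sides at ωB97M-V/def2-TZVP//B3LYP-D3(BJ)/def2-SVP in the gas phase for the phenyl member, -40.1 kcal/mol, is higher than that for the methyl member, -43.7 kcal/mol.

A final line for the board comes from the calculation too: the barrier in electronic energy above the separated molecules at B3LYP-D3(BJ)/def2-SVP in the gas phase for the methyl member, 4.6 kcal/mol, is higher than that for the phenyl member, 3.1 kcal/mol.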